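`C[C:8](=[O:3])[N:9](C)[SiH2:2]c1cccc(C#N)c1`

Si2-O3 has to be made and Si2-N9 has to be broken in `C[C:8](=[O:3])[N:9](C)[SiH2:2]c1cccc(C#N)c1>>C/[C:8]([O:3][SiH2:2]c1cccc(C#N)c1)=[N:9]\C`. Reading the drawing as a bench chemist, I see silicon bonded to the amide nitrogen N9 on the left and to the oxygen O3 on the right. The silicon keeps its two hydrogens and its benzene ring with the cyano group throughout. C8 stays bonded to both O3 and N9, and each of these two atoms keeps its place on C8. The methyl group on C8 and the methyl group on N9 stay put as well.

As drawn, from left to right, this step is a 1,3-shift of a silyl group from nitrogen to oxygen.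

On the way across, N9-C8 rises to a double bond and C8-O3 drops to a single bond. That leaves three plain questions for anyone who wants to quote one figure for this step. How high is the barrier? How much does the figure depend on where the count starts and on the method used? And where does the step end up?

What follows is electronic energy at ωB97M-V/def2-TZVP on geometries from B3LYP-D3(BJ)/def2-SVP in the gas phase, with each barrier counted from the reactant at its lowest located minimum, wherever nothing else is named. For this step the calculation finds a barrier that comes to 11.7 kcal/mol above the reactant at its lowest located minimum, in electronic energy at ωB97M-V/def2-TZVP//B3LYP-D3(BJ)/def2-SVP in the gas phase.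

Does the figure move when the count starts somewhere else? The same saddle point also has a barrier that comes to 11.3 kcal/mol above the minimum at the reactant end of the path, in electronic energy at ωB97M-V/def2-TZVP//B3LYP-D3(BJ)/def2-SVP in the gas phase.

Now keep the geometries and swap the method. The barrier in electronic energy above the reactant at its lowest located minimum in the gas phase, always with the saddle point and the minima on both sides as optimised at B3LYP-D3(BJ)/def2-SVP, comes to 14.0 kcal/mol at B3LYP-D3(BJ)/def2-SVP, 12.5 kcal/mol at B3LYP/6-31G(d), 12.9 kcal/mol at M06-2X/def2-TZVP, 13.9 kcal/mol at ωB97X-D/def2-SVP and 11.7 kcal/mol at ωB97M-V/def2-TZVP. Looking at one of these swaps, in electronic energy in the gas phase, the change from B3LYP-D3(BJ)/def2-SVP to B3LYP/6-31G(d)//B3LYP-D3(BJ)/def2-SVP lowers the barrier, counted from the reactant at its lowest located minimum, by 1.5 kcal/mol. For a second swap, in electronic energy in the gas phase, the change from B3LYP-D3(BJ)/def2-SVP to ωB97X-D/def2-SVP//B3LYP-D3(BJ)/def2-SVP moves the barrier, counted from the reactant at its lowest located minimum, by 0.1 kcal/mol: the two values count as about the same.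

That leaves the destination, the silyl group on O3. The step has a 3.8 kcal/mol reaction energy between the minima at the two ends of the path, in electronic energy at ωB97M-V/def2-TZVP//B3LYP-D3(BJ)/def2-SVP in the gas phase. The same path shows a 5.6 kcal/mol reaction energy between the minima at the two ends of the path, in electronic energy at B3LYP-D3(BJ)/def2-SVP in the gas phase.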